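In `FC[C:4](CF)=[O+:6][O-:9].COC(=O)CC[OH:3]>>COC(=O)CC[O:3][C:4](CF)(CF)[O:6][OH:9]`, C4-O3 has to form, O9-H3 has to form and O3-H3 has to break. As drawn, from left to right, this step is an addition of the O-H bond of a single water or alcohol molecule across a carbonyl oxide, computed in the gas phase.

Check the drawing atom by atom and take nothing on trust. C4 bears two fluoromethyl groups and is doubly bonded to O6, which carries the positive formal charge; O9, bonded to O6, carries the negative one. In the other partner, O3 holds H3 and is joined to a chain of two methylene carbons that ends in the methyl ester group. No atom of the ester group carries a label. In the product as drawn, C4 holds O3 and O6, O6 holds O9, and O9 holds the former H3. The formal charges are gone there, and C4-O6 drops to a single bond. The drawing names the atoms involved; where they stand on the way is open.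

Two conventions need stating before any number is allowed in. The level is B3LYP-D3(BJ)/def2-SVP in the gas phase, the energies are given in electronic energy and a barrier is counted from the complex of the two partners, unless something else is named. By bond order is meant the Wiberg bond order in the IAO basis, by charge the IAO charge.

Where does the transition state lie? In the calculation, the transition state lies at 41% of the stretch of the path in which the bonds change. And where does H3 stand at this point, between O3 and O9? On the computed path, at 41% of the stretch of the path in which the bonds change, the electronic energy at B3LYP-D3(BJ)/def2-SVP in the gas phase is 6.1 kcal/mol above the complex of the two partners, with C4-O3 at 2.01 Å (bond order 0.32), O9-H3 at 1.42 Å (0.30), O3-H3 at 1.09 Å (0.58). How high is the barrier, then? The computed climb is a 6.1 kcal/mol barrier at B3LYP-D3(BJ)/def2-SVP in the gas phase, in electronic energy, above the complex of the two partners. Recomputed energies give a 7.5 kcal/mol barrier at ωB97M-V/def2-TZVP//B3LYP-D3(BJ)/def2-SVP in the gas phase, in electronic energy, above the complex of the two partners.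

How far have the bond changes come at that saddle point, taken over all of them? Judged by how far the bond changes have come at the transition state, 30% on average (under 40% early, over 60% late), the transition state is early; the per cent of the stretch says where it lies on the way, which is another measure. Is O9-H3 or O3-H3 further along there? At the transition state, O9-H3 and O3-H3 are about equally far along. And over the whole path, does one of these two bonds run ahead of the other? Along the path O9-H3 and O3-H3 change together.

Now look past the barrier at C4-O3, and at what remains of O3-H3: how far have they gone by the last point worth checking? At 97% of the stretch of the path in which the bonds change, the electronic energy at B3LYP-D3(BJ)/def2-SVP in the gas phase is 25.3 kcal/mol below the complex of the two partners, with C4-O3 at 1.47 Å (bond order 0.90), O9-H3 at 0.98 Å (0.80), O3-H3 at 1.84 Å (0.07). At 97% of that stretch the path is not yet at its end: the energy there lies 7.0 kcal/mol above the minimum at the product end of the path. The calculation gives a reaction energy of -32.3 kcal/mol at B3LYP-D3(BJ)/def2-SVP in the gas phase, in electronic energy, between the minima at the two ends of the path.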